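In `C[S@:9](=[O:8])[CH2:5][CH2:1]C(F)(F)F>>C[S:9][OH:8].FC(F)(F)[CH:1]=[CH2:5]`, a trifluoromethyl group sits on C1, the carbon that carries H1, and a methyl group and the oxygen O8 sit on S9, the sulfur that carries C5. The step drawn here, read from left to right, is a sulfoxide syn elimination. The reactant `C[S@:9](=[O:8])[CH2:5][CH2:1]C(F)(F)F` is one molecule in which a chain of two carbons, C5 and C1, links the sulfur to the trifluoromethyl group; S9 is drawn as a stereocentre, with O8 doubly bonded to it. The product side holds two molecules. One is methanesulfenic acid `C[S:9][OH:8]`, in which a single bond joins sulfur to oxygen and the oxygen bears H1. The other is trifluoropropene `[CH2:5]=[CH:1]C(F)(F)F`, the alkene whose double-bonded carbons are C1 and C5. The stereocentre at S9 is gone on the product side, where the sulfur has two neighbours. One new bond appears, H1-O8. Two bonds are gone, H1-C1 and C5-S9. C1-C5 rises to a double bond. Both reaction energies are differences between the separate, relaxed molecules of the two sides, product side less reactant side; throughout this class one molecule becomes two; the level is B3LYP-D3(BJ)/def2-SVP in the gas phase, for geometries and harmonic frequencies too. This step's reaction energy is 14.9 kcal/mol in electronic energy and 12.0 kcal/mol with zero-point energy: a correction of -2.9 kcal/mol. Every vibration keeps some energy even at absolute zero, its zero-point energy; where one molecule splits, some of its vibrations turn into translation and rotation of the two parts, which takes from the product side's zero-point energy. For the 8,144 computed steps of whatever class in which one molecule becomes two, the largest with 24 non-hydrogen atoms, -3.8 kcal/mol is the median correction, and from -5.0 kcal/mol to -2.4 kcal/mol lie four in five; for any such step of a class not counted here: take 3.8 kcal/mol off its electronic reaction energy; margin 1.4 kcal/mol. For the 93 steps counted in this class alone the correction has a median of -2.9 kcal/mol and spans -3.2 kcal/mol to -2.5 kcal/mol in four cases of five; this step's own correction lies inside that range. On a further step of the class the estimate of the reaction energy with zero-point energy is its electronic reaction energy less 2.9 kcal/mol, give or take 0.4 kcal/mol, as far as that range reaches from the median; both margins are on the correction between the two kinds of energy, neither on the level's own error. This step by the coarser rule: 11.1 kcal/mol, against 12.0 kcal/mol from the calculation, a gap of 0.9 kcal/mol, inside that rule's margin of 1.4 kcal/mol. The class's rule on this step: 14.9 kcal/mol less 2.9 kcal/mol gives 12.0 kcal/mol, which is the computed value to the tenth; of the two the class's rule lands nearer.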